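What barrier and what transition state belong to the step `CCC[C:7](=[C:9]=[O:10])[C:3](C)=[O:5].C[C:6]#[CH:2]>>CCC[c:7]1[c:9](=[O:10])[c:6](C)[cH:2][o:5][c:3]1C`?

The forecaster saw the structures and the bonds that change, and it saw no computed number. The step drawn here, read from left to right, is a [4+2] cycloaddition of an alpha-oxoketene with an alkyne to a 4H-pyran-4-one. Partner A is `CCC[C:7](=[C:9]=[O:10])[C:3](C)=[O:5]`, which bears C3, O5, C7, C9 and O10, and partner B is `[CH:2]#[C:6]C`, which bears C2 and C6.

The drawn structures give the following connections. In partner A, C3 carries a methyl group and the carbonyl oxygen O5. C7 carries the propyl chain and is joined to C3 and, by a double bond, to C9. C9 in turn is double-bonded to O10. In partner B, C2 is the terminal carbon with its hydrogen, C6 carries the methyl group, and a triple bond joins the two. Two bonds form, O5-C2 and C9-C6. The product `CCCc1c(C)occ(C)c1=O` contains a six-membered ring.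

The forecaster reasoned that C9 was the most electrophilic site of the system. It reasoned that the methyl group on C6 enriched the pi system of partner B enough to make it the nucleophile. The forecaster expected the carbon-carbon bond to be well built at the transition state. It expected the carbon-oxygen bond to be barely begun, with the oxygen only drifting toward C2. The forecaster inferred a distance for each new bond from that arrangement. On the energy, the forecaster thought that bonding C9 to the methyl-bearing carbon would leave developing positive character on C2. It expected an extra cost from that orientation. The forecaster judged that the stiff pi bonds of the alkyne would add to the cost. It reasoned that the strong activation of partner A would keep the penalties moderate. The forecaster inferred a barrier from these opposing terms. The forecaster concluded that a transition state with one bond well built and the other barely begun would be central.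

Now to the calculation. The level is ωB97M-V/def2-TZVP//B3LYP-D3(BJ)/def2-SVP in the gas phase and the energies are given in enthalpy, unless something else is named; a barrier is counted from the separated molecules. The orbitals of the separated partners are the first thing to compare. The gap from the HOMO of partner A to the LUMO of partner B at B3LYP-D3(BJ)/def2-SVP, 8.0 eV, is larger than the gap from the HOMO of partner B to the LUMO of partner A at B3LYP-D3(BJ)/def2-SVP, 5.9 eV.

What does the saddle point cost in distortion, and what does interaction return? For the optimised structure, the 21.1 kcal/mol of electronic energy to distort partner A, the 10.7 kcal/mol of electronic energy to distort partner B and the electronic interaction energy of -11.6 kcal/mol between them add up to the barrier of 20.2 kcal/mol in electronic energy above the separated molecules at B3LYP-D3(BJ)/def2-SVP in the gas phase.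

How high is the climb? In the calculation, the barrier in enthalpy above the separated molecules in the gas phase, always with the saddle point and the minima on both sides as optimised at B3LYP-D3(BJ)/def2-SVP, comes to 20.8 kcal/mol at B3LYP-D3(BJ)/def2-SVP, 20.2 kcal/mol at PBE0-D3(BJ)/def2-SVP, 23.4 kcal/mol at PBE0-D3(BJ)/def2-TZVP, 29.0 kcal/mol at ωB97X-D/def2-TZVP and 27.7 kcal/mol at ωB97M-V/def2-TZVP. The blind forecast of 24.0 kcal/mol for the barrier in enthalpy above the separated molecules at ωB97M-V/def2-TZVP//B3LYP-D3(BJ)/def2-SVP in the gas phase lies 3.7 kcal/mol under the calculated value. The whole step carries a reaction energy in enthalpy between the separate, relaxed molecules of the two sides at ωB97M-V/def2-TZVP//B3LYP-D3(BJ)/def2-SVP in the gas phase that comes to -53.4 kcal/mol.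

The path runs in one stage. The optimised saddle point has a C9-C6 distance of 2.09 Å at the transition state. For this contact, the forecast of 2.05 Å for C9-C6 is 0.04 Å shorter than the calculated value and counts as a hit. The oxygen end of the same structure has an O5-C2 distance of 2.18 Å. The forecast of 2.60 Å for O5-C2 is 0.42 Å longer than the calculated value.

How far have the bonds come? Charges are IAO charges and bond orders are Wiberg bond orders in the IAO basis, at B3LYP-D3(BJ)/def2-SVP. The two new bonds stand at C9-C6 with a bond order of 0.33 at the transition state and O5-C2 with a bond order of 0.20. Inside partner A the calculation has O5-C3 with a bond order of 1.60, C3-C7 with a bond order of 1.21 and C7-C9 with a bond order of 1.41. Inside partner B stands C2-C6 with a bond order of 2.46. Between the partners, partner B has given up 0.15 e of charge at the transition state, and partner A has taken up 0.15 e of charge at the transition state. O5-C2 has made 17% of its change in bond order at the transition state, and C9-C6 has made 31% of its change in bond order. The two forming bonds have made 24% of their change in bond order on average, with a synchronicity of 0.71 at the transition state. The blind forecast that the transition state would be central does not hold: this is an early transition state.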